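What happens in the step `COc1ccc([C:8]2=[CH:1][C@H:9](C)[C:5](=[O:7])[CH2:3]2)cc1>>COc1ccc([C:8](/[CH:1]=[CH:9]/C)=[CH2:3])cc1.[C-:5]#[O+:7]`, and how high is its barrier?

The reactant `COc1ccc([C:8]2=[CH:1][C@H:9](C)[C:5](=[O:7])[CH2:3]2)cc1` is a ring ketone, and its ring holds five atoms: C8, C1, C9, C5 and C3. C5 is the carbonyl carbon, double-bonded to O7. One neighbour of C5 is C9, a stereocentre that bears a methyl group and a hydrogen. The other neighbour is C3, a methylene. C8 carries the methoxyphenyl group, is joined to C3 by a single bond and is joined to C1 by the carbon-carbon double bond of the ring. C1 bears one hydrogen and links that double bond to C9. Each carbon beside the carbonyl group is therefore bonded to one end of the ring double bond: C9 to C1, and C3 to C8.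

On the right of the arrow the ring is gone. C5 and O7 leave as carbon monoxide, `[C-:5]#[O+:7]`, and the four carbons C3, C8, C1 and C9 remain as a chain, the diene `[CH2:3]=[C:8](/[CH:1]=[CH:9]/C)c1ccc(OC)cc1`. Both bonds that tied C5 to the ring are lost: C9-C5 breaks and C3-C5 breaks. No new bond forms between atoms that were apart. C9-C1 rises to a double bond and C8-C3 rises to a double bond, while C1-C8 drops to a single bond. C5-O7, a double bond in the ketone, is drawn as a triple bond in carbon monoxide, with formal charges on C5 and O7. The stereocentre at C9 is gone: in the diene C9 is a doubly bonded carbon holding its methyl group and one hydrogen, and the C9-C1 double bond is drawn trans. C3 is now a terminal methylene, and C8 keeps the methoxyphenyl group.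

The height of the barrier to this loss of carbon monoxide is the remaining question. Energies are electronic, at B3LYP-D3(BJ)/def2-SVP; the barrier is counted from the minimum at the reactant end of the path; each number in a solvent rests on single points at the gas-phase geometries and is set against the gas phase; 0.5 kcal/mol or less counts as about the same. For this step the calculation finds a barrier of 52.8 kcal/mol in the gas phase. Acetonitrile raises the barrier by 2.0 kcal/mol in the conductor-like model and raises it by 3.5 kcal/mol in SMD. Toluene raises the barrier by 1.1 kcal/mol in the conductor-like model and raises it by 2.6 kcal/mol in SMD. Of the two solvents in the conductor-like model, acetonitrile gives the higher barrier, by 0.9 kcal/mol. The charges are IAO charges. The labelled atoms are the ring atoms of the reactant and the carbonyl oxygen O7: at them C9-C5 and C3-C5 break, C9-C1 and C8-C3 rise to double bonds, C1-C8 drops to a single bond, and C5-O7 goes from the double bond of the ketone to the triple bond of carbon monoxide. The labelled atoms bear 0.41 e less charge, whatever its sign, at the transition state than at the reactant end of the path. Take 100 steps computed alike whose labelled atoms bear over 0.10 e less charge, signs aside, at the transition state: acetonitrile in the conductor-like model lowers the barrier in 31 of them, leaves it about the same in 35 and raises it in 34; this step is among the 34 with the higher barrier; in SMD acetonitrile raises this step's barrier.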